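`FC(F)(F)[C:4]#[N+:7][O-:6].CCN(C)[C:9]#[N:2]`

The question: what does this step do to its bonds, how far is its reaction energy corrected, and what margin belongs to that correction on a further step?

On the left, a trifluoromethyl group sits on C4, the carbon end of the nitrile oxide `FC(F)(F)[C:4]#[N+:7][O-:6]`, and an ethyl(methyl)amino group sits on C9, the carbon of the cyano group in `CCN(C)[C:9]#[N:2]`; on the right stands the single molecule `CCN(C)[c:9]1[o:6][n:7][c:4](C(F)(F)F)[n:2]1`.

As drawn, from left to right, this step is a 1,3-dipolar cycloaddition of a nitrile oxide to a cyano group.

The nitrile oxide brings the chain C4, N7, O6, with a formal positive charge on N7 and a formal negative charge on O6. The cyano group brings C9 and its nitrogen, N2. Two bonds are new on the product side: C4-N2 joins the carbon of the nitrile oxide to the nitrogen of the cyano group, and O6-C9 joins the oxygen of the nitrile oxide to the carbon of the cyano group. With these two bonds a ring of five atoms closes through O6, N7, C4, N2 and C9. No connection between two atoms is gone on the product side. C4-N7 and N2-C9 are triple bonds in the reactants; in the ring of the product, written with alternating bonds, each is a double bond. The product is drawn neutral, with neither formal charge on N7 or O6. Ring carbon C9 bears the new bond to O6 beside the amino group, and ring carbon C4 bears the new bond to N2 beside the trifluoromethyl group.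

The class is one in which two molecules become one; a single level serves throughout, B3LYP-D3(BJ)/def2-SVP in the gas phase, for geometries and harmonic frequencies too; for both reaction energies the reactant side's energy is taken off the product side's: a difference between the separate, relaxed molecules of the two sides. This step has an electronic reaction energy of -69.2 kcal/mol; with zero-point energy it stands at -65.1 kcal/mol: a correction of +4.1 kcal/mol. The correction is a change in zero-point energy, the energy that every vibration keeps even at absolute zero: two molecules end as one, so free motion has turned into further vibrations, and the product side holds more zero-point energy. Whatever the class, over 22,029 computed steps in which two molecules become one, the largest with 28 non-hydrogen atoms, the corrections centre on a median of +4.5 kcal/mol, with four in five between +3.4 kcal/mol and +5.6 kcal/mol; a step of an unknown class can go by this: add 4.5 kcal/mol to its electronic reaction energy, give or take 1.1 kcal/mol. That count is mostly of cycloadditions, though, and a whole class of any kind can lie outside its margin. Set apart as this class, 66 counted steps show a median correction of +4.1 kcal/mol, with +3.7 kcal/mol to +5.3 kcal/mol for four in five; this step lies inside that range. The class's rule gives a further step's reaction energy with zero-point energy as its electronic reaction energy plus 4.1 kcal/mol, give or take 1.2 kcal/mol, that range's farthest reach from its median; such a margin covers the correction alone and says nothing of how accurate either reaction energy is. Here the rule by the count of molecules yields -64.7 kcal/mol and the calculation -65.1 kcal/mol: a gap of 0.4 kcal/mol, inside that rule's margin of 1.1 kcal/mol. The class's rule on this step: -69.2 kcal/mol plus 4.1 kcal/mol gives -65.1 kcal/mol, which is the computed value to the tenth; of the two the class's rule lands nearer.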